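Question: for the single step `C1[C@@H]2[N:5]([CH2:9]2)[C@H:4]1[C:7]#[N:8]>>C([C@@H]1[N:5]=[CH:9]1)[CH:4]=[C:7]=[NH:8]`, what would a reader of the structures alone say about the barrier and the transition state, and what does the calculation say?

The forecaster could see the two drawn structures, the list of bonds that change, the method and the medium. It could see no energy, no optimised geometry and no frequency. The reactant `[N:8]#[C:7][C@H:4]1C[C@H]2[CH2:9][N:5]21` is a bicyclic amine in which a three-membered ring and a four-membered ring share the nitrogen N5 and one carbon. C4 belongs to the four-membered ring and carries the cyano group made of C7 and N8. C9 is the methylene carbon of the three-membered ring, and H9 is one of its hydrogens. In the product `[NH:8]=[C:7]=[CH:4]C[C@H]1[CH:9]=[N:5]1` the four-membered ring is gone. C4-N5 breaks, C9-H9 breaks, and N8-H9 forms. C9-N5 rises to a double bond inside the three-membered ring, and C7-C4 rises to a double bond. N8-C7 drops to a double bond. The chain from C4 through C7 to N8 thus ends as a cumulated pair of double bonds with H9 on its nitrogen. The reacting atoms H9, C9, N5, C4, C7 and N8 make up a ring of six at the saddle point.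

The forecaster reasoned that the cyano group would take up the negative character that develops on C4 as its bond to N5 stretches, and that it would pass this character on to N8. N8 is the atom that receives H9, so the forecaster expected ring opening and hydrogen transfer to be coupled. The forecaster thought that opening the fused small rings would make the stretch of C4-N5 cheaper. Against this, the forecaster judged the product to be a poor sink, since a double bond would have to sit inside a three-membered ring. From these opposing points the forecaster inferred a barrier in the middle of the range that it associated with thermal fragmentations of this kind. The forecaster also argued that the cyano group would help the heavy-atom cleavage while the hydrogen transfer would have to go a long way, so it expected a geometry midway between the two ends. It expected C4-N5 to be clearly stretched there and N8-H9 to be still long.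

Now the geometry. The optimised reactant has C9-H9 measuring 1.10 Å at the reactant end of the path and C4-N5 measuring 1.51 Å. At the saddle point the hydrogen lies between its two partners, with C9-H9 measuring 1.41 Å at the transition state and N8-H9 measuring 1.27 Å. On the new bond to nitrogen, the forecast of 1.40 Å for N8-H9 was 0.13 Å too long, which counts as a hit. The ring bond that opens shows C4-N5 measuring 2.24 Å. The forecast of 2.05 Å for C4-N5 was 0.19 Å too short.

The motion across the saddle point is described by a single imaginary frequency of 1433i cm-1. Within that mode, of the stretching of the three forming and breaking bonds in the imaginary mode, C9-H9 makes up 57%, and of the stretching of the three forming and breaking bonds in the imaginary mode, N8-H9 makes up 43%. For the heavy-atom bond, of the stretching of the three forming and breaking bonds in the imaginary mode, C4-N5 makes up 1%.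

How far have the bonds come? A convention is needed here: charges are IAO charges and bond orders are Wiberg bond orders in the IAO basis, at B3LYP-D3(BJ)/def2-SVP. The two bonds to hydrogen show an N8-H9 bond order of 0.47 at the transition state and a C9-H9 bond order of 0.41. Beside them, the bond order of C4-N5 at the transition state, 0.34, is smaller than that of C9-H9, 0.41. The three bonds that only change their order show a C9-N5 bond order of 1.44 at the transition state, a C7-C4 bond order of 1.52 and an N8-C7 bond order of 2.30. As a summary of progress, on average the three forming and breaking bonds stand at 58% of their change in bond order. Along the path the bonds change in one stage. As to where the saddle point lies between the two ends, the blind forecast that the transition state would be central holds: this is a central transition state.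

What remains is the energy. For all energies, barriers are counted from the minimum at the reactant end of the path; unless something else is named they are given in electronic energy, in the gas phase, at ωB97M-V/def2-TZVP//B3LYP-D3(BJ)/def2-SVP. The two minima are separated by a 24.1 kcal/mol reaction energy in electronic energy between the minima at the two ends of the path at ωB97M-V/def2-TZVP//B3LYP-D3(BJ)/def2-SVP in the gas phase. The climb to the saddle point comes out as a barrier in electronic energy above the minimum at the reactant end of the path at ωB97M-V/def2-TZVP//B3LYP-D3(BJ)/def2-SVP in the gas phase that comes to 70.6 kcal/mol. In the end the blind forecast of 36.0 kcal/mol for the barrier in electronic energy above the minimum at the reactant end of the path at ωB97M-V/def2-TZVP//B3LYP-D3(BJ)/def2-SVP in the gas phase was 34.6 kcal/mol too low.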